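How far along its path does the saddle point of this step lie, and does the step go with its class?

Let us begin at the reactant end of the path, before any bond has started to change, and take the structures slowly. Two molecules lie there: `c1cncc([C:6](c2cccnc2)=[O+:7][O-:9])c1` and `[OH2:8]`. The step as drawn is `c1cncc([C:6](c2cccnc2)=[O+:7][O-:9])c1.[OH2:8]>>c1cncc([C:6](c2cccnc2)([O:7][OH:9])[OH:8])c1`.

The step drawn here, read from left to right, is a gas-phase addition of the O-H bond of a single water or alcohol molecule across a carbonyl oxide.

Now take the carbonyl oxide atom by atom. C6 is its central carbon, and it has three neighbours: two ring carbons and O7. Those ring carbons belong to two identical pyridine rings, each a six-membered ring with one nitrogen. In each ring, the carbon bonded to C6 stands next but one to the ring nitrogen, and neither nitrogen is bonded to C6. No hydrogen sits on C6. A double bond joins C6 to O7, and O7 carries the formal positive charge. O7 is joined by a single bond to O9, which is the end of the chain. O9 carries the formal negative charge and has no group on it.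

The partner is water. Its oxygen is O8, and it holds two hydrogens, of which H8 is the one that moves.

Next, compare each reacting atom at the two ends of the drawing. O8 starts on two hydrogens and ends on C6, which means that C6-O8 forms. O8 gives up H8, which means that O8-H8 breaks. H8 ends on O9, which means that O9-H8 forms. That makes two bonds formed and one broken, all in the same step. C6-O7 drops to a single bond, while O7 stays joined to O9.

The product is `c1cncc([C:6](c2cccnc2)([O:7][OH:9])[OH:8])c1`. Its C6 now has four neighbours, all on single bonds: the two ring carbons, O7 and O8. O8 keeps its other hydrogen and stands as a hydroxyl group. O7, O9 and H8 make up a hydroperoxy group on the same carbon. Both formal charges are gone, and the two pyridine rings are drawn unchanged from end to end.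

A bond's progress is the share made of its change in Wiberg bond order from end to end of the path; the energies, electronic, in the gas phase, at B3LYP-D3(BJ)/def2-SVP, count from the complex of the two partners. This step's barrier is 8.4 kcal/mol and its reaction energy -27.5 kcal/mol. The saddle point in numbers: C6-O8 2.04 Å (bond order 0.33), O9-H8 1.35 Å (bond order 0.35) and O8-H8 1.13 Å (bond order 0.54). There the three forming and breaking bonds have come 34% of their way on the mean; in its class, 79 steps computed alike, the median is 27% and eight of ten lie between 20% and 32%: this step lies over the upper end of that span. These steps split at their median reaction energy, -31.0 kcal/mol: the more downhill half has its saddle points at a median of 23%, the other half at 29%: in this class the bonds have come less far at the saddle points of the more downhill steps; this step is of the less downhill half. Beside two other classes computed alike, from the most downhill on, each with its median reaction energy and the median of how far the bonds have come at its saddle points: 69 steps of the kind a 1,3-dipolar cycloaddition of a nitrile oxide to a nitrile: -52.6 kcal/mol, 21%; this step's own class, 79 steps: -31.0 kcal/mol, 27%; 509 steps of the kind a Cope rearrangement: -2.0 kcal/mol, 49%. In this step's class the bonds have come within 7 points of the class's median in eight of ten or more of the steps: so much to allow for on a next step of the class; less far the more downhill that next step is.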